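In `C[C:2](C)=[N:9]/[CH:8]=[CH:1]\N` four atoms do the work: C1, C8, N9 and C2, read along the chain. C1 is a vinylic carbon that bears the amino group and one hydrogen. C8, its partner in the carbon-carbon double bond, carries one hydrogen and is joined by a single bond to N9. N9 in turn is doubly bonded to C2, and C2 holds two methyl groups. The labelled reaction is `C[C:2](C)=[N:9]/[CH:8]=[CH:1]\N>>C[C:2]1(C)[N:9]=[CH:8][CH:1]1N`. The two ends of this chain, C2 and C1, are not bonded in the reactant, and in `C[C:2]1(C)[N:9]=[CH:8][CH:1]1N` they are, so a ring closes. C2-C1 forms. C8-C1 drops to a single bond, C8-N9 rises to a double bond, and C2-N9 drops to a single bond. At the saddle point the reacting atoms form a ring of four atoms. In the product C2 keeps both methyl groups and C1 keeps the amino group, and these two substituted carbons are now neighbours.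

The saddle point and the minima on both sides were optimised at B3LYP-D3(BJ)/def2-SVP; each of the other levels enters as a single point on those structures. How high is the climb to this saddle point, and how much does the number move when the level is changed? For what comes next, energies are given in electronic energy at B3LYP-D3(BJ)/def2-SVP in the gas phase, unless something else is named, and a barrier is counted from the minimum at the reactant end of the path.

The shifts come before the barriers themselves. The calculation gives the following for the level of the same name with its dispersion term left out: set against B3LYP-D3(BJ)/def2-SVP, B3LYP/def2-SVP//B3LYP-D3(BJ)/def2-SVP moves the barrier, counted from the minimum at the reactant end of the path, by 0.7 kcal/mol, which counts as about the same, both in electronic energy in the gas phase. Going on to another functional together with another basis set, set against B3LYP-D3(BJ)/def2-SVP, M06-2X/def2-TZVP//B3LYP-D3(BJ)/def2-SVP raises the barrier, counted from the minimum at the reactant end of the path, by 2.9 kcal/mol, both in electronic energy in the gas phase.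

The barriers are then taken in the same order of levels, with a fourth level at the end. According to the calculation, keeping the structures of the saddle point and of the minima on both sides as B3LYP-D3(BJ)/def2-SVP gave them, the barrier in electronic energy above the minimum at the reactant end of the path in the gas phase is 52.3 kcal/mol at B3LYP-D3(BJ)/def2-SVP, 53.1 kcal/mol at B3LYP/def2-SVP, 55.3 kcal/mol at M06-2X/def2-TZVP and 53.4 kcal/mol at ωB97M-V/def2-TZVP.

What remains is the energy of the ring against the open chain. At the geometry's own level the calculation gives a 13.5 kcal/mol reaction energy in electronic energy between the minima at the two ends of the path at B3LYP-D3(BJ)/def2-SVP in the gas phase. The next level yields a 13.9 kcal/mol reaction energy in electronic energy between the minima at the two ends of the path at B3LYP/def2-SVP//B3LYP-D3(BJ)/def2-SVP in the gas phase. The third level yields a 10.6 kcal/mol reaction energy in electronic energy between the minima at the two ends of the path at M06-2X/def2-TZVP//B3LYP-D3(BJ)/def2-SVP in the gas phase. The fourth level yields a 7.7 kcal/mol reaction energy in electronic energy between the minima at the two ends of the path at ωB97M-V/def2-TZVP//B3LYP-D3(BJ)/def2-SVP in the gas phase.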